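Let me read the drawing before anything else. The reaction is `CC(C)/[CH:8]=[S+:2]/[O-:9].CN(C)C(=O)[CH:4]=[CH2:6]>>CC(C)[C@@H:8]1[S:2][O:9][CH2:6][C@H:4]1C(=O)N(C)C`. That is the dimethylcarbamoyl member. The other member swaps the alkene for `c1cc([CH:4]=[CH2:6])cs1`, with the 3-thienyl group in the same place. The partner `CC(C)/C=[S+]/[O-]` stays the same in both.

I check what sits where. C8 carries an isopropyl group and a hydrogen. S2 stands between C8 and O9. C4 carries the group that varies, and C6 is a bare methylene end. The change sits directly on an atom that gains a bond. I count the new bonds: C8-C4 forms and O9-C6 forms. C8, S2, O9, C6 and C4 then make a five-membered ring. C8-S2 drops to a single bond, and C4-C6 drops to a single bond.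

What would the group on C4 do? The forecaster pictured C8 as the nucleophilic end of the dipole. It reasoned that the conjugated carbonyl of the dimethylcarbamoyl group would pull down the empty orbital of the alkene. The forecaster thought that the 3-thienyl ring would do little to that orbital, since it should be mildly donating. The forecaster expected the dimethylcarbamoyl member to have the lower barrier. It judged the amide to be only a moderate withdrawing group. It argued that the ring could still offer some conjugative help. It concluded that these two points would keep the difference between the members in check.

Unless something else is named, an energy here is an electronic energy at ωB97M-V/def2-TZVP on geometries from B3LYP-D3(BJ)/def2-SVP in the gas phase, and a barrier is counted from the separated molecules. The members are compared by their exo transition states, and the endo ones are left out. The direction of the effect: the blind forecast that the dimethylcarbamoyl member would have the lower barrier holds: the barrier in electronic energy above the separated molecules at ωB97M-V/def2-TZVP//B3LYP-D3(BJ)/def2-SVP in the gas phase for the 3-thienyl member, 19.9 kcal/mol, is higher than that for the dimethylcarbamoyl member, 17.8 kcal/mol. The blind forecast of 2.0 kcal/mol for the gap by which the dimethylcarbamoyl member would lie below the other, both barriers taken in electronic energy above the separated molecules at ωB97M-V/def2-TZVP//B3LYP-D3(BJ)/def2-SVP in the gas phase, came out 0.1 kcal/mol too small, which counts as a hit. Member against member, the barrier in electronic energy above the separated molecules at ωB97M-V/def2-TZVP//B3LYP-D3(BJ)/def2-SVP in the gas phase of the 3-thienyl member lies 2.1 kcal/mol above that of the dimethylcarbamoyl member.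

Next I go to the saddle points. The bond orders are of Wiberg's kind, in the IAO basis, at B3LYP-D3(BJ)/def2-SVP. The group stands on C4. The bond to ask about next is C8-C4. C8-C4 at the transition state of the 3-thienyl member, 2.30 Å, is longer than that bond at the transition state of the dimethylcarbamoyl member, 2.26 Å. C6 is one atom away from the group. I take O9-C6 now. O9-C6 at the transition state of the 3-thienyl member, 2.03 Å, is shorter than that bond at the transition state of the dimethylcarbamoyl member, 2.08 Å.

How evenly do the two bonds come along in the dimethylcarbamoyl member? At the transition state of the dimethylcarbamoyl member, O9-C6 and C8-C4 are about equally far along. And across the pair? The two members are about the same in the mean share of their change in bond order that the two forming bonds have made and the synchronicity, all at the transition state. Where on the path do the saddle points sit? The transition state is early in both members.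

Now the end of the step, the closed ring. The reaction energy in electronic energy between the separate, relaxed molecules of the two sides at ωB97M-V/def2-TZVP//B3LYP-D3(BJ)/def2-SVP in the gas phase for the dimethylcarbamoyl member, -36.6 kcal/mol, is lower than that for the 3-thienyl member, -33.8 kcal/mol. I finish with a second pair of barriers: the barrier in electronic energy above the separated molecules at B3LYP-D3(BJ)/def2-SVP in the gas phase for the 3-thienyl member, 8.6 kcal/mol, is higher than that for the dimethylcarbamoyl member, 5.6 kcal/mol.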